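`C[N+:6](=[CH2:1])[N-:3]C(=O)C(F)(F)F.N#CC[CH:7]=[CH2:9]`

Two new bonds have to be made here, C1-C9 and N3-C7, in this reaction: `C[N+:6](=[CH2:1])[N-:3]C(=O)C(F)(F)F.N#CC[CH:7]=[CH2:9]>>C[N:6]1[CH2:1][CH2:9][C@@H:7](CC#N)[N:3]1C(=O)C(F)(F)F`. On the way, C1-N6 drops to a single bond and C9-C7 drops to a single bond. What do you have on the left? One partner has C1 as a methylene end, double-bonded to N6. N6 bears a methyl group and the formal plus charge, and it is bonded to N3, which bears the formal minus charge and the trifluoroacetyl group. And the other partner? It is an alkene with C9 as its methylene end and C7 as the carbon that bears the cyanomethyl group. So C1 joins C9, N3 joins C7, and the ring that closes runs through N6, C1, C9, C7 and N3. As drawn, from left to right, this step is a 1,3-dipolar cycloaddition of an azomethine imine to an alkene. The saddle point of this path has the endo shape.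

Now, when somebody quotes you "the barrier", what exactly are you being told? One saddle point can carry several correct numbers. Which number do you quote for it? How far does that number move on the very same geometries when you change the level? And where does the step end?

Before any energy, fix the convention: unless the sentence names something else, read every energy as electronic energy at ωB97M-V/def2-TZVP on geometries from B3LYP-D3(BJ)/def2-SVP in the gas phase and every barrier as measured from the separated molecules. To reach the saddle point, the two molecules face a barrier that comes to 10.5 kcal/mol in electronic energy above the separated molecules at ωB97M-V/def2-TZVP//B3LYP-D3(BJ)/def2-SVP in the gas phase.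

Now hold the geometries still and change the level alone. What do you see? On the geometries optimised at B3LYP-D3(BJ)/def2-SVP, the saddle point's and those of the minima on both sides, the barrier in electronic energy above the separated molecules in the gas phase comes to 2.6 kcal/mol at B3LYP-D3(BJ)/def2-SVP, 6.1 kcal/mol at M06-2X/6-31G(d), 6.6 kcal/mol at PBE0-D3(BJ)/def2-TZVP, 8.6 kcal/mol at ωB97X-D/6-311+G(d,p) and 10.5 kcal/mol at ωB97M-V/def2-TZVP. You have five numbers there for one saddle point. Next, measure them against the level that made the geometries. Take the first comparison: in electronic energy in the gas phase, the change from B3LYP-D3(BJ)/def2-SVP to M06-2X/6-31G(d)//B3LYP-D3(BJ)/def2-SVP raises the barrier, counted from the separated molecules, by 3.5 kcal/mol. Here is the second: in electronic energy in the gas phase, the change from B3LYP-D3(BJ)/def2-SVP to PBE0-D3(BJ)/def2-TZVP//B3LYP-D3(BJ)/def2-SVP raises the barrier, counted from the separated molecules, by 4.0 kcal/mol. And the third: in electronic energy in the gas phase, the change from B3LYP-D3(BJ)/def2-SVP to ωB97X-D/6-311+G(d,p)//B3LYP-D3(BJ)/def2-SVP raises the barrier, counted from the separated molecules, by 6.0 kcal/mol.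

Where does the step lead, then? The step has a -34.8 kcal/mol reaction energy in electronic energy between the minima at the two ends of the path at B3LYP-D3(BJ)/def2-SVP in the gas phase. The path has a -36.6 kcal/mol reaction energy in electronic energy between the minima at the two ends of the path at ωB97M-V/def2-TZVP//B3LYP-D3(BJ)/def2-SVP in the gas phase.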